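The first thought on seeing these structures would be of a four-membered lactone ring carrying two groups on one carbon. The step in question is `O=C[C@@:2]1(C(F)(F)F)[CH2:8][C:5](=O)[O:1]1>>O=C[C:2](C(F)(F)F)=[CH2:8].O=[C:5]=[O:1]`. The step drawn here, read from left to right, is a loss of carbon dioxide from a beta-lactone ([2+2] cycloreversion to an alkene). The ring runs O1, C2, C8, C5 and back to O1. C2 bears the trifluoromethyl group and the formyl group, C8 is a methylene carbon, and C5 carries the carbonyl oxygen. On the right of the arrow the ring has gone: C8-C5 and C2-O1 break, C8-C2 rises to a double bond, and O1-C5 rises to a double bond in the departing carbon dioxide.

The forecaster pictured both ring bonds lengthening in one motion. It reasoned that the trifluoromethyl group on C2 would resist positive character at that carbon. That resistance was expected to make the breaking of the two bonds more even. The same resistance should also raise the barrier. The forecaster thought that the formyl group would begin to conjugate with the developing double bond as C2 flattens, and that this would recover part of the cost. The opening of the four-membered ring and the release of a gas were expected to help as well. The forecaster argued that both single bonds would have to stretch a good deal before the new pi bonds would be well formed. The forecaster judged that need to be the main cost of the step. The forecaster concluded that one figure for the free-energy barrier would capture these opposing effects. For the geometry, clear stretching of both ring bonds was expected. The carbon-oxygen bond should reach the greater length of the two. With both bonds about equally advanced, the saddle point should sit in the middle of the path.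

The calculation describes the crossing with a single imaginary frequency of 894i cm-1. The path runs in one stage. Within that motion, C8-C5 makes up 76% of the stretching of the two breaking bonds in the imaginary mode, and C2-O1 makes up 24% of the stretching of the two breaking bonds in the imaginary mode.

How high is the crossing? All energies in this discussion rest on one convention: barriers are counted from the minimum at the reactant end of the path; unless something else is named they are given in free energy (harmonic, 1 atm), in the gas phase, at ωB97M-V/def2-TZVP//B3LYP-D3(BJ)/def2-SVP. For this step, with the saddle point and the minima on both sides kept as optimised at B3LYP-D3(BJ)/def2-SVP, the barrier in free energy (harmonic, 1 atm) above the minimum at the reactant end of the path in the gas phase comes to 38.2 kcal/mol at B3LYP-D3(BJ)/def2-SVP, 37.7 kcal/mol at B3LYP-D3(BJ)/6-31G(d), 46.2 kcal/mol at M06-2X/def2-TZVP, 46.2 kcal/mol at ωB97X-D/def2-SVP and 44.9 kcal/mol at ωB97M-V/def2-TZVP. The blind forecast of 39.0 kcal/mol for the barrier in free energy (harmonic, 1 atm) above the minimum at the reactant end of the path at ωB97M-V/def2-TZVP//B3LYP-D3(BJ)/def2-SVP in the gas phase lies 5.9 kcal/mol under the calculated value. The overall balance of the step comes as a reaction energy in free energy (harmonic, 1 atm) between the minima at the two ends of the path at ωB97M-V/def2-TZVP//B3LYP-D3(BJ)/def2-SVP in the gas phase that comes to -21.3 kcal/mol. The surrounding medium enters next: going from the gas phase to the SMD (solvation model based on density) continuum model of acetonitrile at B3LYP-D3(BJ)/def2-SVP, in electronic energy, moves the barrier, counted from the reactant at its lowest located minimum, by 0.0 kcal/mol, which counts as about the same. For the second medium, going from the gas phase to the SMD (solvation model based on density) continuum model of toluene at B3LYP-D3(BJ)/def2-SVP, in electronic energy, moves the barrier, counted from the reactant at its lowest located minimum, by 0.0 kcal/mol, which counts as about the same.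

The geometry of the two ring bonds comes next. The optimised structures have C8-C5 measuring 1.53 Å at the reactant end of the path and C8-C5 measuring 1.82 Å at the transition state. The forecast of 1.85 Å for C8-C5 is 0.03 Å longer than the calculated value and counts as a hit. For the other ring bond the corresponding pair is C2-O1 measuring 1.46 Å at the reactant end of the path and C2-O1 measuring 2.08 Å at the transition state. The forecast of 2.05 Å for C2-O1 is 0.03 Å shorter than the calculated value and counts as a hit.

The electronic description needs its own convention: by bond order is meant the Wiberg bond order in the IAO basis, by charge the IAO charge, at B3LYP-D3(BJ)/def2-SVP. Among the atoms of the departing carbon dioxide, the calculation assigns -0.36 e on O1 at the reactant end of the path and -0.48 e on O1 at the transition state. Its carbon carries 0.53 e on C5 at the reactant end of the path and 0.60 e on C5 at the transition state. The ring bonds that break stand at a bond order of 0.51 for C8-C5 and a bond order of 0.22 for C2-O1. The other two bonds of the step carry a bond order of 1.30 for C8-C2 and a bond order of 1.45 for O1-C5. Expressed as progress, C8-C5 has made 47% of its change in bond order, and C2-O1 has made 76% of its change in bond order. At the transition state, C2-O1 is further along than C8-C5. The two bonds are thus less evenly advanced than the forecaster expected. The two breaking bonds have made 61% of their change in bond order on average at the transition state. On where the crossing lies along the path, the blind forecast that the transition state would be central does not hold: the saddle point is late.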